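Which bonds change in the step `CC[CH:4]=[C:5]=O.CC(C)[CH:3]=[O:6]>>CC[C@H:4]1[C:5](=O)[O:6][C@@H:3]1C(C)C`, what do two calculations on one set of geometries say of its barrier, and what can be said from them for a next step of its class?

Read from the left, `CC[CH:4]=[C:5]=O` carries an ethyl group and a hydrogen on C4, the atom next to the ketene carbon C5, and `CC(C)[CH:3]=[O:6]` carries an isopropyl group and a hydrogen on the carbonyl carbon C3.

As drawn, from left to right, this step is a [2+2] cycloaddition of a ketene with a carbonyl compound to a beta-lactone.

In the ketene, C4 and C5 are joined by a double bond, and C5 holds a second double bond to an oxygen atom that takes no part in the new bonds. In the aldehyde, C3 is joined to O6 by a double bond. The atoms that meet are C4 with C3 and C5 with O6. Two bonds form: C4-C3 closes between the two carbon atoms that bear the alkyl groups, and C5-O6 is a new bond between the ketene's carbonyl carbon and the aldehyde oxygen. C4-C5 drops to a single bond, and C3-O6 drops to a single bond. The double bond from C5 to its oxygen stands on both sides of the arrow.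

The product `CC[C@H:4]1[C:5](=O)[O:6][C@@H:3]1C(C)C` holds one new ring of four atoms, three carbons and one oxygen. C5 now bears the ring's carbonyl oxygen, C4 the ethyl group and a hydrogen, and C3 the isopropyl group and a hydrogen, with C3 and C4 each drawn as a stereocentre.

The geometries come from B3LYP-D3(BJ)/def2-SVP; the barriers, electronic energies in the gas phase, count from the separated molecules. +2.1 kcal/mol: by so much this step's barrier moves from B3LYP-D3(BJ)/def2-SVP, 19.1 kcal/mol, to B3LYP-D3(BJ)/def2-TZVP, 21.2 kcal/mol. Among the 357 steps of its class computed alike the median move is +3.0 kcal/mol; between +2.2 kcal/mol and +4.1 kcal/mol lie eight of ten: this step lies under the lower end of that span. For a next step of this class computed alike: add the class's median to the barrier at B3LYP-D3(BJ)/def2-SVP and allow for 1.1 kcal/mol: so near the sum came to the barrier at B3LYP-D3(BJ)/def2-TZVP in eight of ten or more of these steps. For this step the sum is 22.1 kcal/mol and the barrier at B3LYP-D3(BJ)/def2-TZVP 21.2 kcal/mol: 0.9 kcal/mol apart, within the allowance.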